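`CC(=O)[O:6][c:8]1cccc[c:4]1[C:1]([NH:2][c:9]1c(C#N)[n+]([O-])c2cc(C)c(C)cc2[n+]1[O-:3])=[O:5]`

A benzene ring and a pyrazine ring fused to a further benzene ring are joined by an amide link: C4 of the one bears the carbonyl carbon C1, and N2 ties C1 to C9 of the other. The pyrazine ring carries a nitrile and an oxide on each ring nitrogen, and the fused ring two methyl groups: `CC(=O)[O:6][c:8]1cccc[c:4]1[C:1]([NH:2][c:9]1c(C#N)[n+]([O-])c2cc(C)c(C)cc2[n+]1[O-:3])=[O:5]`. The moving part is C1-N2. No bond forms or breaks: this is a turn around the bond from carbon to nitrogen in an N-aryl amide. The acetoxy oxygen O6 sits on C8, beside C4, and the oxide oxygen O3 on the ring nitrogen beside C9. Behind energies and geometries stands OrbMol v2 (a neural network potential).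

The forecaster, given the drawing, the kind of step and a note on the starting form but no number, took the start for an ordinary extended amide, well stabilised by contacts from H2 to O3, judged to survive the rotation, and to O6, judged lost. The barrier was traced to losing the overlap between the lone pair on N2 and the carbonyl, already weakened by the electron-poor ring pulling through C9. At the saddle point that lone pair was thought to turn towards the ring and repay part of the cost, placing the barrier near that of an anilide. The end form was pictured as uphill, with the heteroaromatic ring pushed towards the acetoxy-bearing benzene ring and some stacking recovering a little energy. The axis was thought to stretch, the nitrogen staying conjugated with the ring.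

C9 and H2 trade places: C9 is on the side of O5 in the form it leaves, H2 in the form it reaches. Barriers count from the starting form, in gas-phase electronic energy. The path opens with a climb of 11.6 kcal/mol to the saddle point. The path was traced from a single starting conformer. The step ends 3.1 kcal/mol above its start, leaving 8.5 kcal/mol for the reverse step. The forecast of 15.0 kcal/mol for the barrier turned out 3.4 kcal/mol too high, and the guess of 6.5 kcal/mol for end minus start turned out 3.4 kcal/mol too high. At the transition state C1-N2 measures 1.47 Å; it is 1.39 Å in the form it leaves and 1.39 Å in the form it reaches. For the axis at the saddle point the guess was 1.44 Å, 0.03 Å too short. The sum of the three bond angles at N2 reads about 350° at the saddle, against 352° in the form it leaves and 360° in the form it reaches. At the transition state the torsion O5-C1-N2-H2 comes to 72°; it is about -155° in the form it leaves and about 10° in the form it reaches. The torsion angle O5-C1-N2-C9 runs from about -5° in the form it leaves to -75° at the saddle and to about -170° in the form it reaches. At the saddle point both groups on N2 lean toward O5, one on each face of the carbonyl plane. The contact H2···O6 is 2.0 Å in the form it leaves, 3.4 Å at the transition state and 3.8 Å in the form it reaches. The distance H2···O3 passes from 2.2 Å in the form it leaves to 3.6 Å in the transition structure and to 3.5 Å in the form it reaches. The guess that this contact would survive the rotation did not hold. C4-C1 turns as well on the way, and N2-C9 turns as well on the way. The twist about C4-C1 (zero when flat) reads about 20° in the transition structure, against about 25° in the form it leaves and about 50° in the form it reaches. OrbMol v2 imitates ωB97M-V with def2-TZVPD. C1-C4 moves from 1.50 Å in the form it leaves to 1.49 Å at the saddle point and to 1.50 Å in the form it reaches. Just one of the two ways over the top was calculated.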